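Question: which bonds change in the step below, and where does that step stand in its class?

In `C[C:6](=[O:1])[CH:3]=[C:7]=[O:4]`, a methyl group sits on C6, the carbonyl carbon next to the reacting oxygen O1; C3, which bears one hydrogen, joins C6 to the reacting ketene carbon C7, and C7 carries O4 by a double bond. In `FC(F)(F)[C:5]#[CH:9]`, a trifluoromethyl group sits on the alkyne carbon C5, and the other alkyne carbon, C9, bears one hydrogen. The product side holds the single molecule `C[c:6]1[o:1][c:5](C(F)(F)F)[cH:9][c:7](=[O:4])[cH:3]1`. The step drawn here, read from left to right, is a [4+2] cycloaddition of an alpha-oxoketene with an alkyne to a 4H-pyran-4-one.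

On the product side two new bonds stand: O1-C5 forms between the carbonyl oxygen and the alkyne carbon with the trifluoromethyl group, and C7-C9 forms between the ketene carbon and the alkyne carbon with the hydrogen. These two bonds close a six-membered ring of C6, O1, C5, C9, C7 and C3, with O1 as its one ring oxygen. No pair of atoms bonded on the left comes apart. O1-C6 drops to a single bond, C3-C7 drops to a single bond, and C6-C3 rises to a double bond. The triple bond C5-C9 becomes a double bond.

All energies are electronic energies in the gas phase; by reaction energy is meant the difference between the separate, relaxed molecules of the two sides; the geometries come from B3LYP-D3(BJ)/def2-SVP and stay the same at both levels. The reaction energy of this step is -60.9 kcal/mol at B3LYP/def2-SVP, -66.6 kcal/mol at B3LYP-D3(BJ)/def2-SVP; the shift is -5.7 kcal/mol. In this class, with 277 steps counted, the shift has its median at -6.0 kcal/mol; -7.2 kcal/mol to -4.8 kcal/mol holds eight of ten; this step is among those counted and lies inside that span. For a further step in this class, take 6.0 kcal/mol off the value at B3LYP/def2-SVP, and the result estimates that step's reaction energy at B3LYP-D3(BJ)/def2-SVP, give or take 1.2 kcal/mol, that span's farthest reach from its median; such a margin covers the move from one level to the other and says nothing of the error left at the second. This step by the rule: -60.9 kcal/mol less 6.0 kcal/mol comes to -66.9 kcal/mol; at B3LYP-D3(BJ)/def2-SVP the calculation gives -66.6 kcal/mol; the two values lie 0.3 kcal/mol apart, inside the margin.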